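`N#C[CH2:4][CH2:1][CH2:9][OH:6]`

The ring of six reacting atoms at the saddle point runs through H4, C4, C1, C9, O6 and H6, in the step `N#C[CH2:4][CH2:1][CH2:9][OH:6]>>N#C[CH:4]=[CH2:1].[H][H].[O:6]=[CH2:9]`. The steps classed with this one are steps that start from one molecule, taken from two public data sets and computed anew; they share one pattern of bonds with it: a hydrogen-hydrogen bond forms, a carbon-carbon bond breaks, a carbon-hydrogen bond breaks, a hydrogen-oxygen bond breaks, a carbon-carbon single bond becomes a double bond and a carbon-oxygen single bond becomes a double bond. The sorting looks at the changing bonds and at which of them share an atom, at nothing beyond in the molecule; the members hold up to 8 non-hydrogen atoms.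

The reactant, `N#C[CH2:4][CH2:1][CH2:9][OH:6]`, is an open chain of three methylene carbons with a cyano group at one end and a hydroxyl group at the other. C4 is the methylene carbon that bears the cyano group, and H4 is one of its two hydrogens. C1 is the middle carbon of the chain, bonded to C4 and C9 and bearing two hydrogens. C9 bears two hydrogens and the hydroxyl group, whose oxygen is O6 and whose hydrogen is H6. Three bonds break in this step: C4-H4, O6-H6 and C9-C1. The break at C9-C1 divides the chain into the part holding C4 and C1 and the part holding C9. H6-H4 forms and joins the hydroxyl hydrogen to the hydrogen from C4, giving `[H][H]`. C1-C4 rises to a double bond in `[CH2:1]=[CH:4]C#N`, where C4 now bears the cyano group and one hydrogen, and C1 bears two hydrogens. O6-C9 rises to a double bond in `[CH2:9]=[O:6]`, where O6 bears no hydrogen and C9 bears two hydrogens.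

Measured from the minimum at the reactant end of the path, the two barriers share one level, B3LYP-D3(BJ)/def2-SVP, which also gave geometries and harmonic frequencies; the gas counts as ideal, 1 atm, 298.15 K; in this class one molecule passes through the saddle point. To reach a free energy of activation the electronic barrier is corrected for zero-point energy, for thermal enthalpy and, through minus the temperature times its change, for entropy. This step's barrier goes from 86.2 kcal/mol in electronic energy to 78.7 kcal/mol in free energy: by -7.5 kcal/mol. 41 steps counted for the class: a median correction of -7.5 kcal/mol, four in five between -8.7 kcal/mol and -5.5 kcal/mol; this step's correction lies inside that range. With only the electronic barrier of a further step in hand: take off 7.5 kcal/mol, keep 2.0 kcal/mol as margin; at least four of five counted steps lay inside. Applied here the rule yields 78.7 kcal/mol, the calculation 78.7 kcal/mol; that leaves 0.0 kcal/mol, which is inside the margin. On the same geometries the more reliable ωB97M-V/def2-TZVP gives this step an electronic barrier of 96.5 kcal/mol.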